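What sits on the reacting atoms in `C[CH:3]=[N+:6]=[N-:2].C/[N:1]=[CH:8]/CC(F)F>>C[C@@H:3]1[N:6]=[N:2][N:1](C)[C@@H:8]1CC(F)F`? C3 carries a methyl group and a hydrogen, and it is bonded to N6, which is bonded to the terminal N2. N1 carries a methyl group. C8 carries a hydrogen and a difluoroethyl group. Partner A is `C[CH:3]=[N+:6]=[N-:2]`, which bears N2, C3 and N6, and partner B is `C/[N:1]=[CH:8]/CC(F)F`, which bears N1 and C8. As drawn, from left to right, this step is a 1,3-dipolar cycloaddition of a diazo compound to an imine.

Reading across the arrow, two bonds form: C3-C8 and N2-N1. C3-N6 drops to a single bond, and C8-N1 drops to a single bond. The product is a five-membered ring of C3, N6, N2, N1 and C8.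

The structures leave several things open, and one convention belongs here: the charges are IAO charges and the bond orders are of Wiberg's kind, in the IAO basis, at B3LYP-D3(BJ)/def2-SVP. How long are the new bonds at the saddle point? The optimised structure has lengths of 2.06 Å for C3-C8 and 2.24 Å for N2-N1 at the transition state, and it has a single imaginary frequency of 446i cm-1. The finished ring has C3-C8 at 1.54 Å at the product end of the path and N2-N1 at 1.37 Å. Do the bonds change in separate stages? In the calculation, along the path the bonds change in one stage.

How far has each new bond come? The saddle point carries a C3-C8 bond order of 0.46 at the transition state and an N2-N1 bond order of 0.30. C3-C8 stands at 47% of its change in bond order, and N2-N1 stands at 26% of its change in bond order. Which of the two has come further? C3-C8 is further along than N2-N1 at the transition state. And where between the two ends does this point lie? This is an early transition state, and the two forming bonds have made 37% of their change in bond order on average at the transition state.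

Which partner gives electrons on the way there? Partner A has given up 0.18 e of charge at the transition state, and partner B has taken up 0.18 e of charge at the transition state. What do the frontier orbitals say? The gap from the HOMO of partner A to the LUMO of partner B at B3LYP-D3(BJ)/def2-SVP, 5.3 eV, is smaller than the gap from the HOMO of partner B to the LUMO of partner A at B3LYP-D3(BJ)/def2-SVP, 5.9 eV.

Only now comes the question of height, and it needs its terms stated: barriers are counted from the complex of the two partners; unless something else is named they are given in electronic energy, in the gas phase, at ωB97M-V/def2-TZVP//B3LYP-D3(BJ)/def2-SVP. The step has a barrier of 20.2 kcal/mol in electronic energy above the complex of the two partners at ωB97M-V/def2-TZVP//B3LYP-D3(BJ)/def2-SVP in the gas phase.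

What does it cost to bend each partner into shape? The electronic distortion energy of partner A at B3LYP-D3(BJ)/def2-SVP in the gas phase, 22.8 kcal/mol, is larger than that of partner B, 12.7 kcal/mol. Counted from the separated molecules, the 22.8 kcal/mol of electronic energy to distort partner A, the 12.7 kcal/mol of electronic energy to distort partner B and the electronic interaction energy of -23.5 kcal/mol between them add up to the barrier of 12.0 kcal/mol in electronic energy above the separated molecules at B3LYP-D3(BJ)/def2-SVP in the gas phase.

Where does the step end? For the whole step, the calculation gives a reaction energy of -23.3 kcal/mol in electronic energy between the minima at the two ends of the path at ωB97M-V/def2-TZVP//B3LYP-D3(BJ)/def2-SVP in the gas phase.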